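The problem as set concerns the fragmentation `[H]/N=[C:7](\[C:3](=C)O)[NH2:5]>>N=[C:7]=[NH:5].C=[CH:3]O`, in which the reactant `[H]/N=C(/N)C(=C)O` gives the two products `N=C=N` and `C=CO`. How high is the barrier, and what is the reaction energy? The convention of the answer is given next. The RGD1 data set gives the saddle point and the energies: electronic energies at B3LYP-D3/TZVP in the gas phase, each side as the set optimised it, each molecule on its own. Ours, on the set's geometries, are the bond orders (Wiberg, IAO basis) and the IAO charges, at B3LYP-D3(BJ)/def2-SVP. The set assigned the saddle point to this reaction with a trained classifier, and it reports no path followed from it at a DFT level.

The solution begins with the drawn structures. In the reactant H5 sits on the amino nitrogen N5, N5 is bonded to C7, and C7 is bonded to C3, the carbon that carries the hydroxyl group and the methylene end. In the products the former H5 is bonded to C3. C3-H5 forms, N5-H5 breaks, and C7-C3 breaks. The reacting atoms N5, C7, C3 and H5 make a ring of four atoms at the transition state.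

The forecaster reasoned that a hydrogen bridging two atoms with only one centre between them would have poor angles. It reasoned that eliminations of this four-centre kind, which cut a bond between two unsaturated carbons, should have very high barriers. The products were expected to lie above the reactant, which should push the barrier up further. Some relief was expected from the hydroxyl group on C3 and from the imine nitrogen on C7. For the geometry the forecaster pictured the hydrogen between N5 and C3 with both partial bonds stretched. It expected the hydrogen to be substantially detached from N5. The forecaster thought the two distances should nonetheless be close to each other.

For the height of the saddle point the calculation finds a barrier above the reactant that comes to 87.2 kcal/mol. The blind forecast of 80.0 kcal/mol for the barrier came out 7.2 kcal/mol too low. The balance between the two sides is a reaction energy of 22.3 kcal/mol. For the way back this comes with a reverse barrier of 65.0 kcal/mol above the separate products.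

What remains is the position of H5 in the four-membered ring. The optimised saddle point has 1.33 Å for C3-H5 and 1.40 Å for N5-H5 and 1.85 Å for C7-C3 at the transition state. On the forming bond: the forecast of 1.40 Å for C3-H5 came out 0.07 Å too long, which counts as a hit. As for the bond to nitrogen, the forecast of 1.35 Å for N5-H5 came out 0.05 Å too short, which counts as a hit.

The answer: a barrier of 87.2 kcal/mol above the reactant at B3LYP-D3/TZVP; a reaction energy of 22.3 kcal/mol at B3LYP-D3/TZVP.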